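Both reactants, `COC(=O)C[n:1]1[n:6][c:9](C)[o:4][c:5]1=O` and `C[c:9]1[n:6][n:1](-c2ccccc2)[c:5](=O)[o:4]1`, carry the same five-membered ring of two nitrogens, two carbons and one oxygen. C9 bears a methyl group and lies between N6 and O4. C5 bears an exocyclic oxygen and lies between O4 and N1. N1 holds the group that varies: a (methoxycarbonyl)methyl group in one member, a phenyl group in the other. In the first, a methylene carbon stands between N1 and the ester group; in the second, a ring carbon is bonded to N1 directly.

What must happen can be read off the reaction. C9-O4 breaks, N1-C5 breaks, and C5 leaves with O4 as carbon dioxide. Behind it stays `C[C:9]#[N+:6][N-:1]CC(=O)OC` or `C[C:9]#[N+:6][N-:1]c1ccccc1`, with a positive charge drawn on N6 and a negative charge on N1. The varied group sits directly on a reacting atom, and that atom loses a bond.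

What would such a change be expected to do? The forecaster reasoned that N1 would carry much of the developing negative charge at the transition state. It reasoned that the phenyl ring could take that charge into its pi system by conjugation. Some of this gain was expected to be offset by conjugation in the reactant. The forecaster assumed that the ester group could pull electron density only inductively through the methylene, and that the charge on N1 would stay localized. The forecaster expected the phenyl member to have the lower barrier. The forecaster guessed a size for that gap too.

Unless something else is named, an energy here is an electronic energy at ωB97M-V/def2-TZVP on geometries from B3LYP-D3(BJ)/def2-SVP in the gas phase, and a barrier is counted from the reactant at its lowest located minimum. On the direction of the effect, the blind forecast that the phenyl member would have the lower barrier does not hold: the barrier in electronic energy above the reactant at its lowest located minimum at ωB97M-V/def2-TZVP//B3LYP-D3(BJ)/def2-SVP in the gas phase for the (methoxycarbonyl)methyl member, 57.8 kcal/mol, is lower than that for the phenyl member, 59.9 kcal/mol. The blind forecast of 3.0 kcal/mol for the gap by which the phenyl member would lie below the other, both barriers taken in electronic energy above the reactant at its lowest located minimum at ωB97M-V/def2-TZVP//B3LYP-D3(BJ)/def2-SVP in the gas phase, came out 5.1 kcal/mol too large. In the calculation, the barrier in electronic energy above the reactant at its lowest located minimum at ωB97M-V/def2-TZVP//B3LYP-D3(BJ)/def2-SVP in the gas phase of the phenyl member lies 2.1 kcal/mol above that of the (methoxycarbonyl)methyl member.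

How far has N1-C5, the bond at the atom that carries the group, come at each transition state? The bond orders are of Wiberg's kind, in the IAO basis, at B3LYP-D3(BJ)/def2-SVP. The share of its change in bond order that N1-C5 has made at the transition state of the phenyl member, 54%, is larger than that at the transition state of the (methoxycarbonyl)methyl member, 47%.

And how does N1-C5 stand beside C9-O4 within each member? At the transition state of the (methoxycarbonyl)methyl member, N1-C5 is less advanced than C9-O4, and at the transition state of the phenyl member, C9-O4 is further along than N1-C5.

What of the two breaking bonds as a pair, and of C9-O4 alone, from one member to the other? The two members are about the same in the mean share of their change in bond order that the two breaking bonds have made and the share of its change in bond order that C9-O4 has made, all at the transition state.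

How evenly do the bonds change? The synchronicity at the transition state of the phenyl member, 0.77, is larger than that at the transition state of the (methoxycarbonyl)methyl member, 0.69.

Where on the path does the saddle point lie? The transition state is late in both members.

And where does the step end, once carbon dioxide has gone? The reaction energy in electronic energy between the separate, relaxed molecules of the two sides at ωB97M-V/def2-TZVP//B3LYP-D3(BJ)/def2-SVP in the gas phase for the phenyl member, 49.4 kcal/mol, is lower than that for the (methoxycarbonyl)methyl member, 52.2 kcal/mol.

One question remains: how do the two barriers stand at the level of the geometries? The barrier in electronic energy above the reactant at its lowest located minimum at B3LYP-D3(BJ)/def2-SVP in the gas phase for the (methoxycarbonyl)methyl member, 53.3 kcal/mol, and that for the phenyl member, 54.3 kcal/mol, are about the same.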